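The drawing `COC(OC)c1ccc[c:5]([N+:9]#[C-:6])c1>>COC(OC)c1ccc[c:5]([C:6]#[N:9])c1` starts from a benzene ring with two substituents. C5, the ring carbon at the reacting site, carries an isocyano group through its nitrogen, N9. N9 bears the formal plus charge. The end carbon, C6, bears the formal minus charge and has N9 as its one neighbour. Both ring positions next to C5 carry plain hydrogens, so no substituent stands right beside the reacting atoms. The second substituent sits meta to C5, with one unsubstituted ring carbon between the two. It is a dimethyl acetal: a single carbon that holds one hydrogen and two methoxy groups.

On the right of the arrow, C5 carries C6, and N9 is the end atom of a cyano group. Neither of these two atoms bears a formal charge there. A triple bond joins C6 and N9 on both sides of the arrow, so the two atoms stay linked to each other, and the change lies in which of them holds on to the ring. C5 has three neighbours on both sides: two ring carbons and one atom of this two-atom unit.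

Reactant and product contain the same atoms, so this is an isomerisation within one molecule, and the drawing shows no partner, reagent or catalyst. One bond to the ring carbon is made and one is lost in the same step. The acetal carbon, its two oxygens and its two methyl groups are drawn alike on both sides, and none of them is bonded to a labelled atom. The ring keeps its six carbons throughout. For a chemist who handles compounds like this one, the plain question is how high the barrier to this swap at C5 is.

No structure was relaxed in a solvent: each number there rests on single points at the gas-phase geometries and is set against the gas phase; energies are electronic, at B3LYP-D3(BJ)/def2-SVP, the barrier counted from the minimum at the reactant end of the path; 0.5 kcal/mol or less counts as about the same. The calculation finds a barrier of 42.1 kcal/mol in the gas phase. For acetonitrile, the conductor-like model raises the barrier by 0.3 kcal/mol; SMD lowers it by 0.4 kcal/mol: both count as about the same as in the gas phase. For toluene, the conductor-like model raises the barrier by 0.2 kcal/mol; SMD lowers it by 0.3 kcal/mol: both count as about the same as in the gas phase. Between the two solvents in the conductor-like model the barrier differs by 0.1 kcal/mol, which counts as about the same. By charge is meant the IAO charge. The labelled atoms as drawn are C5, the ring carbon, N9, the nitrogen of the two-atom unit, and C6, its carbon; at them, C5-C6 forms and C5-N9 breaks. At the transition state the labelled atoms bear about as much charge, signs aside, as at the reactant end of the path. In every 100 steps computed alike whose labelled atoms bear about as much charge, signs aside, at the transition state, acetonitrile in the conductor-like model lowers the barrier in 51, raises it in 16 and leaves it about the same in 33: this step belongs to the 33 with about the same barrier; in SMD acetonitrile leaves this step's barrier about the same.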